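`[CoH:5]<-1(<-[P:3](c2ccccc2)(c2ccccc2)c2ccccc2)(<-[C-]#[O+])(<-[CH2:6]=[CH:4]1CNC1C(=O)c2ccc(nc2C(=O)C=1)-c1ccccc1)<-[C-:1]#[O+]`

You asked what happens in this step, and the answer starts with the groups next to the metal: Co5 holds the hydrogen H5 and, side-on, the alkene C6-C4, and those are the partners to watch. `[CoH:5]<-1(<-[P:3](c2ccccc2)(c2ccccc2)c2ccccc2)(<-[C-]#[O+])(<-[CH2:6]=[CH:4]1CNC1C(=O)c2ccc(nc2C(=O)C=1)-c1ccccc1)<-[C-:1]#[O+]>>[Co:5](<-[C-]#[O+])(<-[P:3](c1ccccc1)(c1ccccc1)c1ccccc1)(<-[C-:1]#[O+])[CH2:6][CH2:4]CNC1=CC(=O)c2nc(-c3ccccc3)ccc2C1=O`. In the starting complex Co5 bears triphenylphosphine and two carbon monoxide ligands. C4 also carries a side chain that ends in a quinolinedione with a phenyl group, and that far end only comes along for the ride. The step is an insertion of an alkene into a cobalt-hydrogen bond that gives the linear alkyl. C4-H5 forms, and Co5-H5 and Co5-C4 pass into an agostic contact. The structures and energies come from the neural network potential OrbMol v2; OrbMol v2 approximates ωB97M-V/def2-TZVPD, and a small network trained at that level on similar steps corrected energies and geometries alike.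

The drawing leaves some questions open. Must the alkene turn before H5 can reach C4? At the start the alkene is already lined up with the bond from Co5 to H5. Where does the phosphine stand relative to H5? At the start P3 stands opposite H5 on Co5, and at the end it still stands opposite H5. Does Co5 let go of H5 and C4 entirely? At the end H5 and C4 are held by Co5 in an agostic contact, which the drawing omits. Which spin state applies? The complex was taken as a singlet at all three points.

Now take the three points in turn, beginning with the hydrogen on the metal. At the start Co5-H5 is 1.47 Å, at the saddle point 1.49 Å, at the end 1.65 Å. Follow the same hydrogen on its way to carbon. C4-H5 is 1.64 Å in the transition structure and 1.22 Å at the end. At the transition state Co5-C4 stands at 2.13 Å; it is 2.22 Å at the start and 2.16 Å at the end. What happens to the alkene and to its other carbon? Co5-C6 is 2.08 Å in the transition structure and 1.97 Å at the end, and C4-C6 passes from 1.36 Å through 1.40 Å at the transition state to 1.47 Å. Do the phosphine and the carbonyl take part? At the saddle point Co5-P3 measures 2.17 Å; it is 2.20 Å at the start and 2.14 Å at the end. Co5-C1 reads 1.79 Å at the transition state, against 1.76 Å at the start and 1.82 Å at the end.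

How tall is the climb, and where does the path finish? The scale is gas-phase electronic energy, from the starting minimum. The path crosses a saddle point 2.4 kcal/mol above the start. The path began from one initial conformer. The profile then gives 4.2 kcal/mol for the reverse step, and the step ends 1.8 kcal/mol below its start.

Keep these limits in view when you read those energies. In one direction, forward or back, the barrier is near the method's error. Zero-point energy is missing from the electronic energies, and a hydrogen moves in this step. Forms with the ligands rearranged were not computed, and no other reactive group of the molecule was examined. The drawing fixed which carbon ends on cobalt, and the calculation did not choose it.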